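`C[Si](C)(C)C[C:6](/[CH:8]=[CH:3]\[CH:2]=[CH2:5])=[CH2:7]`

One bond has to be made: C5-C7 forms, joining the two methylene ends of the triene `[CH2:5]=[CH:2]/[CH:3]=[CH:8]\[C:6](=[CH2:7])C[Si](C)(C)C`. Nothing is marked as breaking outright. The drawn structures show the remaining changes: C5-C2, C3-C8 and C6-C7 each drop to a single bond, while C2-C3 and C8-C6 each rise to a double bond. The product `C[Si](C)(C)C[C:6]1=[CH:8][CH:3]=[CH:2][CH2:5][CH2:7]1` has a six-membered ring, and the trimethylsilylmethyl group stays on C6 on both sides. With labels the step is `C[Si](C)(C)C[C:6](/[CH:8]=[CH:3]\[CH:2]=[CH2:5])=[CH2:7]>>C[Si](C)(C)C[C:6]1=[CH:8][CH:3]=[CH:2][CH2:5][CH2:7]1`.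

What has to be known before any height is quoted? The level at which the structures were found. The saddle point and the minima on both sides were optimised at B3LYP-D3(BJ)/def2-SVP; every other level named below is a single point on those geometries. A convention is needed as well: unless something else is named, an energy here is an electronic energy at B3LYP-D3(BJ)/def2-SVP in the gas phase, and a barrier is counted from the reactant at its lowest located minimum.

How far does the barrier of this one step depend on the level at which it is evaluated? Start with the same functional in another basis set: set against B3LYP-D3(BJ)/def2-SVP, B3LYP-D3(BJ)/6-31G(d)//B3LYP-D3(BJ)/def2-SVP moves the barrier, counted from the reactant at its lowest located minimum, by 0.2 kcal/mol, which counts as about the same, both in electronic energy in the gas phase. What of keeping the basis set and changing the functional? Here set against B3LYP-D3(BJ)/def2-SVP, PBE0-D3(BJ)/def2-SVP//B3LYP-D3(BJ)/def2-SVP lowers the barrier, counted from the reactant at its lowest located minimum, by 1.2 kcal/mol, both in electronic energy in the gas phase. Then come three levels that differ from the geometry's own in both respects. For the first of them, set against B3LYP-D3(BJ)/def2-SVP, M06-2X/6-311+G(d,p)//B3LYP-D3(BJ)/def2-SVP raises the barrier, counted from the reactant at its lowest located minimum, by 2.9 kcal/mol, both in electronic energy in the gas phase. In the same basis set as that one, set against B3LYP-D3(BJ)/def2-SVP, ωB97X-D/6-311+G(d,p)//B3LYP-D3(BJ)/def2-SVP raises the barrier, counted from the reactant at its lowest located minimum, by 3.2 kcal/mol, both in electronic energy in the gas phase. Finally, set against B3LYP-D3(BJ)/def2-SVP, ωB97M-V/def2-TZVP//B3LYP-D3(BJ)/def2-SVP raises the barrier, counted from the reactant at its lowest located minimum, by 3.6 kcal/mol, both in electronic energy in the gas phase.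

A shift says nothing until the heights themselves are on view. What are they? The geometry's own level yields a barrier of 23.4 kcal/mol in electronic energy above the reactant at its lowest located minimum at B3LYP-D3(BJ)/def2-SVP in the gas phase. The change of basis set alone leaves a barrier of 23.6 kcal/mol in electronic energy above the reactant at its lowest located minimum at B3LYP-D3(BJ)/6-31G(d)//B3LYP-D3(BJ)/def2-SVP in the gas phase. The second functional in the original basis set has a barrier of 22.3 kcal/mol in electronic energy above the reactant at its lowest located minimum at PBE0-D3(BJ)/def2-SVP//B3LYP-D3(BJ)/def2-SVP in the gas phase. Next stands a barrier of 26.3 kcal/mol in electronic energy above the reactant at its lowest located minimum at M06-2X/6-311+G(d,p)//B3LYP-D3(BJ)/def2-SVP in the gas phase. After it comes a barrier of 26.7 kcal/mol in electronic energy above the reactant at its lowest located minimum at ωB97X-D/6-311+G(d,p)//B3LYP-D3(BJ)/def2-SVP in the gas phase. The list of heights closes with a barrier of 27.0 kcal/mol in electronic energy above the reactant at its lowest located minimum at ωB97M-V/def2-TZVP//B3LYP-D3(BJ)/def2-SVP in the gas phase.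

And what does closing the ring return? For the geometry's own level the calculation finds a -22.1 kcal/mol reaction energy in electronic energy between the separate, relaxed molecules of the two sides at B3LYP-D3(BJ)/def2-SVP in the gas phase. In the other basis set it is a -21.6 kcal/mol reaction energy in electronic energy between the separate, relaxed molecules of the two sides at B3LYP-D3(BJ)/6-31G(d)//B3LYP-D3(BJ)/def2-SVP in the gas phase. The next level has a -27.7 kcal/mol reaction energy in electronic energy between the separate, relaxed molecules of the two sides at PBE0-D3(BJ)/def2-SVP//B3LYP-D3(BJ)/def2-SVP in the gas phase. Then there is a -22.3 kcal/mol reaction energy in electronic energy between the separate, relaxed molecules of the two sides at M06-2X/6-311+G(d,p)//B3LYP-D3(BJ)/def2-SVP in the gas phase. The fifth value is a -23.5 kcal/mol reaction energy in electronic energy between the separate, relaxed molecules of the two sides at ωB97X-D/6-311+G(d,p)//B3LYP-D3(BJ)/def2-SVP in the gas phase. The sixth is a -23.1 kcal/mol reaction energy in electronic energy between the separate, relaxed molecules of the two sides at ωB97M-V/def2-TZVP//B3LYP-D3(BJ)/def2-SVP in the gas phase.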